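What bonds have to be made and broken in `[H]/N=[C:7](/N)[O:2]/[C:4](=N\[H])[NH2:5]>>N=[C:4]=[O:2].N=[C:7](N)[NH2:5]`, and what barrier does the step have in two kinds of calculation? The steps classed with this one are steps that start from one molecule, taken from two public data sets and computed anew; they share one pattern of bonds with it: a carbon-nitrogen bond forms, a carbon-nitrogen bond breaks, a carbon-oxygen bond breaks and a carbon-oxygen single bond becomes a double bond. The sorting looks at the changing bonds and at which of them share an atom, at nothing beyond in the molecule; the members hold up to 10 non-hydrogen atoms. C7-N5 has to be made, C7-O2 and C4-N5 have to be broken, and C4-O2 rises to a double bond. The reactant is one open-chain molecule in which the oxygen O2 bridges the two carbons C4 and C7. Each of these carbons carries two nitrogens: an imino nitrogen bearing one hydrogen, joined by a double bond, and an amino nitrogen, joined by a single bond. On C4 that amino nitrogen is N5, the atom that changes partner. C7 carries its own amino and imino groups. The reacting atoms lie along a chain in the reactant, with N5 at one end and C7 at the other, three bonds apart. At the saddle point these reacting atoms form a ring of four atoms. The step ends in two molecules: isocyanic acid, in which C4 bears the imino nitrogen and O2 through double bonds and O2 bears nothing else, and guanidine, in which C7 bears N5 as its third nitrogen. Barriers from the minimum at the reactant end of the path, in electronic energy, in the gas phase, on geometries optimised at B3LYP-D3(BJ)/def2-SVP. This step's barrier is 48.4 kcal/mol at M06-2X/def2-TZVP and 45.9 kcal/mol at ωB97M-V/def2-TZVP: it moves by -2.5 kcal/mol. The 128 steps of its class computed alike show -2.5 kcal/mol in the median for that change, eight of ten between -3.8 kcal/mol and -1.5 kcal/mol: this step lies inside that span. For a next step of this class computed alike, add the class's median to its barrier at M06-2X/def2-TZVP and allow 1.3 kcal/mol either way for the barrier at ωB97M-V/def2-TZVP: it held in eight of ten or more of these steps. Two distances for this step: 2.5 kcal/mol between its barriers at M06-2X/def2-TZVP and at ωB97M-V/def2-TZVP as they stand, 0.0 kcal/mol once the median is added (45.9 kcal/mol): the latter is within the allowance. This step is itself among the 128 steps counted.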